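Start with the reaction as drawn: `[N-:3]=[N+:1]=[O:5].CC(=O)OCC[C:6]#[CH:8]>>CC(=O)OCC[c:6]1[n:3][n:1][o:5][cH:8]1`. On the left, C6 carries a two-carbon chain whose far end is the oxygen of an ester group, and C8 carries only a hydrogen. The other molecule is a row of three atoms with no substituent: N3 at one end with a formal negative charge, N1 in the middle with a formal positive charge, and O5 at the other end. On the right, the new bonds O5-C8 and N3-C6 close a five-membered ring of C6, N3, N1, O5 and C8, and the chain stays on C6.

The step drawn here, read from left to right, is a 1,3-dipolar cycloaddition of nitrous oxide to an alkyne.

What barrier should such structures have? The forecaster reasoned that nitrous oxide was a reluctant dipole with low-lying frontier orbitals and strong bonds. Bending it toward the transition state should be costly. The terminal alkyne would be only a moderate partner. The methylene chain should insulate the ester group, and its weak pull should do little for the barrier. The barrier should therefore be high.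

And how much energy should the step set free? The forecaster reasoned that two new sigma bonds would come at the expense of pi bonding in the alkyne and the dipole. The new ring would carry a weak nitrogen-oxygen single bond. Nitrous oxide was thought to be an unusually stable arrangement of its atoms already. The step should therefore be only moderately exothermic.

How high is the saddle point? Unless something else is named, an energy here is an electronic energy at ωB97M-V/def2-TZVP on geometries from B3LYP-D3(BJ)/def2-SVP in the gas phase and a barrier is counted from the separated molecules. The calculation gives a barrier that comes to 29.0 kcal/mol above the separated molecules, in electronic energy at ωB97M-V/def2-TZVP//B3LYP-D3(BJ)/def2-SVP in the gas phase. The blind forecast of 31.0 kcal/mol for the barrier in electronic energy above the separated molecules at ωB97M-V/def2-TZVP//B3LYP-D3(BJ)/def2-SVP in the gas phase proved 2.0 kcal/mol too high, which counts as a hit.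

What happens to that number as the kind of energy changes? Zero-point energy comes in with a barrier that comes to 29.8 kcal/mol above the separated molecules, in electronic energy with zero-point energy at ωB97M-V/def2-TZVP//B3LYP-D3(BJ)/def2-SVP in the gas phase. Enthalpy yields a barrier that comes to 29.0 kcal/mol above the separated molecules, in enthalpy at ωB97M-V/def2-TZVP//B3LYP-D3(BJ)/def2-SVP in the gas phase. Free energy brings a barrier that comes to 40.5 kcal/mol above the separated molecules, in free energy (harmonic, 1 atm) at ωB97M-V/def2-TZVP//B3LYP-D3(BJ)/def2-SVP in the gas phase. A separate treatment of the low modes brings a barrier that comes to 41.0 kcal/mol above the separated molecules, in free energy (low modes after Grimme, 1 atm) at ωB97M-V/def2-TZVP//B3LYP-D3(BJ)/def2-SVP in the gas phase.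

A standard state for dissolved molecules is the reference at which each species is counted, unit molarity in place of a fixed gas pressure. On that footing the calculation has a barrier that comes to 38.6 kcal/mol above the separated molecules, in free energy (harmonic, 1 M) at ωB97M-V/def2-TZVP//B3LYP-D3(BJ)/def2-SVP in the gas phase. Beside it stands a barrier that comes to 39.2 kcal/mol above the separated molecules, in free energy (low modes after Grimme, 1 M) at ωB97M-V/def2-TZVP//B3LYP-D3(BJ)/def2-SVP in the gas phase.

From where is the climb counted? The complex of the two molecules is a starting point of its own. From there the calculation has a barrier that comes to 32.6 kcal/mol above the complex of the two partners, in electronic energy at ωB97M-V/def2-TZVP//B3LYP-D3(BJ)/def2-SVP in the gas phase. The same zero yields a barrier that comes to 34.5 kcal/mol above the complex of the two partners, in free energy (harmonic, 1 M) at ωB97M-V/def2-TZVP//B3LYP-D3(BJ)/def2-SVP in the gas phase.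

Where does the step lead? The step has a reaction energy of -45.6 kcal/mol between the separate, relaxed molecules of the two sides, in electronic energy at ωB97M-V/def2-TZVP//B3LYP-D3(BJ)/def2-SVP in the gas phase. The path has a reaction energy of -40.9 kcal/mol between the minima at the two ends of the path, in electronic energy at ωB97M-V/def2-TZVP//B3LYP-D3(BJ)/def2-SVP in the gas phase. The optimisation has a reaction energy of -38.7 kcal/mol between the minima at the two ends of the path, in electronic energy at B3LYP-D3(BJ)/def2-SVP in the gas phase. The blind forecast of -22.0 kcal/mol for the reaction energy in electronic energy between the separate, relaxed molecules of the two sides at ωB97M-V/def2-TZVP//B3LYP-D3(BJ)/def2-SVP in the gas phase proved 23.6 kcal/mol too high.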